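`C[O:2][N:3](C)[C@H:4](C)[O:5]C`

What did the forecaster think on seeing the structures? The forecaster reasoned that the step swaps the two methoxy groups between the nitrogen and the carbon next to it. It reasoned that the two sides differ only in the sense of the stereocentre at C4, so that they should be equal in energy.

What do the drawings themselves say? The reactant is `C[O:2][N:3](C)[C@H:4](C)[O:5]C` and the product is `C[O:2][C@H:4](C)[N:3](C)[O:5]C`. In the reactant O2 is bonded to N3 and O5 to C4. In the product O2 is bonded to C4 and O5 to N3. Two bonds form, N3-O5 and C4-O2. Two bonds break, N3-O2 and C4-O5. The four reacting atoms N3, C4, O2 and O5 make up a ring of four at the saddle point.

How high did the forecaster expect the barrier to be? The forecaster argued that an exchange of two single bonds around a ring of four atoms should have poor orbital overlap. It thought that the lone pair on nitrogen could give little support to positive character at C4, since the methoxy group on N3 would weaken it. The forecaster assumed that the methyl groups would add little. It reasoned that the absence of any solvent should rule out a separation into ions. The barrier was expected to be high for these reasons.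

Where did the forecaster expect the transition state to lie, and with what lengths? The forecaster reasoned that two mirror-related sides should give a central transition state. It expected each forming bond to be as long as its breaking partner on the same atom. The bonds from carbon to oxygen were expected to be somewhat longer than those from nitrogen to oxygen.

What does the saddle point look like in the calculation? The geometry has N3-O5 at 1.98 Å and C4-O2 at 1.92 Å and N3-O2 at 1.98 Å and C4-O5 at 1.92 Å at the transition state. The guess that the bonds from carbon to oxygen would be the longer ones did not hold.

How far has each bond changed there? A word on terms: by bond order is meant the Wiberg bond order in the IAO basis, by charge the IAO charge, at B3LYP-D3(BJ)/def2-SVP on the data set's geometries. The forming pair shows an N3-O5 bond order of 0.37 at the transition state and a C4-O2 bond order of 0.36. For the breaking pair, the bond order of N3-O2 at the transition state, 0.37, and that of C4-O5, 0.36, are about the same. Over the whole set, the four forming and breaking bonds have made 50% of their change in bond order on average at the transition state. The calculation also gives a synchronicity of 0.82 at the transition state.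

What are the energies? On convention: what follows is electronic energy at B3LYP-D3/TZVP in the gas phase wherever nothing else is named, with each barrier counted from the reactant as the data set optimised it on its own. The RGD1 data set gives the energies, at B3LYP-D3/TZVP; ours, on the set's geometries, are the bond orders and charges, at B3LYP-D3(BJ)/def2-SVP; the set assigned the saddle point to this reaction with a trained classifier, and it reports no path followed from it at a DFT level. The calculation gives a barrier in electronic energy at B3LYP-D3/TZVP in the gas phase (above the reactant as the data set optimised it on its own) that comes to 70.4 kcal/mol. Between the two sides it gives a 0.0 kcal/mol reaction energy in electronic energy at B3LYP-D3/TZVP in the gas phase (between the molecules of the two sides, each as the data set optimised it on its own). For the way back it gives a reverse barrier of 70.4 kcal/mol in electronic energy at B3LYP-D3/TZVP in the gas phase (above the product as the data set optimised it on its own).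

What became of each item? On the barrier: the blind forecast of 45.0 kcal/mol for the barrier in electronic energy at B3LYP-D3/TZVP in the gas phase (above the reactant as the data set optimised it on its own) lies 25.4 kcal/mol under the calculated value. On the place of the saddle point: the blind forecast that the transition state would be central holds: the saddle point is central. On the new bond at nitrogen: the blind forecast of 1.90 Å for N3-O5 at the transition state is 0.08 Å shorter than the calculated value and counts as a hit. On the new bond at carbon: the forecast of 2.00 Å for C4-O2 is 0.08 Å longer than the calculated value and counts as a hit.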